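Start with what is drawn. The isobutyl member reacts as `CC(C)Cc1cn[c:1]([O:8]/[CH:9]=[N:2]/C)nc1>>CC(C)Cc1cn[c:1]([N:2](C)[CH:9]=[O:8])nc1`. C1 is a pyrimidine ring carbon between the two ring nitrogens, and it carries O8. O8 is joined to C9, which bears one hydrogen and a double bond to N2, and N2 bears a methyl group. C1-N2 forms and C1-O8 breaks, carrying the ring from O8 to N2. C9-N2 drops to a single bond, and O8-C9 rises to a double bond.

What is changed? The other member is the ethoxy compound `CCOc1cn[c:1]([O:8]/[CH:9]=[N:2]/C)nc1`. The isobutyl group and the ethoxy group stand on the same ring carbon, straight across the ring from C1. That carbon gains no bond and loses none. On either side, a ring nitrogen and a ring carbon stand between it and C1.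

What should the change do to the barrier? The forecaster reasoned that the barrier would be governed by how well the pyrimidine ring could accept negative charge. It reasoned that the ethoxy oxygen would push electron density into the ring and toward C1, and that this would raise the barrier. The forecaster expected the isobutyl member to have the lower barrier, because an alkyl group with no lone pair would leave its ring better able to take up that charge. It reasoned that the inductive pull of the ethoxy oxygen would cancel part of the donation, and that this would keep the gap down.

What follows is electronic energy at ωB97M-V/def2-TZVP on geometries from B3LYP-D3(BJ)/def2-SVP in the gas phase, with each barrier counted from the reactant at its lowest located minimum, wherever nothing else is named. As for the two barriers, the blind forecast that the isobutyl member would have the lower barrier holds: the barrier in electronic energy above the reactant at its lowest located minimum at ωB97M-V/def2-TZVP//B3LYP-D3(BJ)/def2-SVP in the gas phase for the ethoxy member, 39.2 kcal/mol, is higher than that for the isobutyl member, 36.8 kcal/mol. The blind forecast of 2.0 kcal/mol for the gap by which the isobutyl member would lie below the other, both barriers taken in electronic energy above the reactant at its lowest located minimum at ωB97M-V/def2-TZVP//B3LYP-D3(BJ)/def2-SVP in the gas phase, came out 0.4 kcal/mol too small, which counts as a hit.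

How large is the step from one member to the other? The barrier in electronic energy above the reactant at its lowest located minimum at ωB97M-V/def2-TZVP//B3LYP-D3(BJ)/def2-SVP in the gas phase of the ethoxy member lies 2.4 kcal/mol above that of the isobutyl member.

What do the two transition states look like? The bonds to ask about are C1-N2, the one that forms, and C1-O8, the one that breaks. Bond orders are Wiberg bond orders in the IAO basis, at B3LYP-D3(BJ)/def2-SVP. The two members are about the same in the C1-N2 distance, the C1-O8 distance, the mean share of their change in bond order that the two forming and breaking bonds have made and the synchronicity, all at the transition state.

Where on the path do these saddle points stand? The transition state is central in both members.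

Where does the step end? The isobutyl member arrives at `CC(C)Cc1cn[c:1]([N:2](C)[CH:9]=[O:8])nc1` and the ethoxy member at `CCOc1cn[c:1]([N:2](C)[CH:9]=[O:8])nc1`, each with the ring on N2 and a carbonyl group at C9. The reaction energy in electronic energy between the reactant and the product, each at its lowest located minimum at ωB97M-V/def2-TZVP//B3LYP-D3(BJ)/def2-SVP in the gas phase for the isobutyl member, -23.6 kcal/mol, and that for the ethoxy member, -23.1 kcal/mol, are about the same.

And at the level that supplied the geometries? The barrier in electronic energy above the reactant at its lowest located minimum at B3LYP-D3(BJ)/def2-SVP in the gas phase for the isobutyl member, 35.3 kcal/mol, is lower than that for the ethoxy member, 37.6 kcal/mol.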